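Take the bonds that have to be made and broken, and read them from the reaction as drawn: `Cl[C:9]#[N+:8][O-:2].CC(=O)/[CH:3]=[CH:6]/C(F)(F)F>>CC(=O)[C@@H:3]1[C:9](Cl)=[N:8][O:2][C@H:6]1C(F)(F)F`. The step drawn here, read from left to right, is a 1,3-dipolar cycloaddition of a nitrile oxide to an alkene.

Which bonds have to be made? Two of them: C9-C3 and O2-C6. And which have to be broken? The drawing shows none cut outright. The triple bond C9-N8 becomes a double bond, and the double bond C3-C6 drops to a single bond.

Now look at what carries these bonds. What is the nitrile oxide? It is a chain of four atoms: a chlorine on C9, C9 triple-bonded to N8, and N8 bonded to O2. N8 has a formal positive charge and O2 a formal negative charge. C9 bears the chlorine as its one substituent.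

What is the alkene partner? It is a ketone whose carbonyl carbon holds a methyl group on one side and the double bond on the other. C3 bears the acetyl group and one hydrogen. C6 bears the trifluoromethyl group and one hydrogen, and the two groups are drawn trans across the double bond.

Which end joins which? C9 joins C3, the carbon with the acetyl group, and O2 joins C6, the carbon with the trifluoromethyl group.

What is new in the product? It has a ring of five atoms, closed by the two new bonds, and it carries no formal charge. The chlorine stays on C9, and C3 and C6 are now stereocentres, each drawn with its configuration.

Barriers from the complex of the two partners, in electronic energy, in the gas phase, on geometries optimised at B3LYP-D3(BJ)/def2-SVP. The two molecules first bind to a complex that lies 6.7 kcal/mol below them at B3LYP-D3(BJ)/def2-SVP; from the separated molecules the saddle point stands at 1.9 kcal/mol: the barriers here count from the complex, where the climb starts. Keep basis-set superposition in mind: with a double-zeta basis, partners that sit close use each other's basis functions, so the complex and the saddle point both come out a few kcal/mol too low relative to the separated molecules. This step's barrier is 8.6 kcal/mol at B3LYP-D3(BJ)/def2-SVP and 10.1 kcal/mol at B3LYP-D3(BJ)/def2-TZVP: it moves by +1.5 kcal/mol. Among the 1,474 steps of its class computed alike the median move is +0.7 kcal/mol; between +0.1 kcal/mol and +1.2 kcal/mol lie eight of ten: this step lies over the upper end of that span. In eight of ten or more of these steps the class's median, added to the barrier at B3LYP-D3(BJ)/def2-SVP, gave the barrier at B3LYP-D3(BJ)/def2-TZVP to within 0.6 kcal/mol: on a next step of the class computed alike allow for that much. For this step the sum is 9.3 kcal/mol and the barrier at B3LYP-D3(BJ)/def2-TZVP 10.1 kcal/mol: 0.8 kcal/mol apart, outside the allowance; without the median added the miss is 1.5 kcal/mol; this step is itself among the 1,474 steps counted.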